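How high is the barrier when this ring gives up sulfur dioxide, and how far does that number differ from one setting to the next?

Start with the bonds that have to be made and broken, and read them off the labelled reaction: `COc1ccc([C:3]2=[CH:7][C@H:9](C)[S:6](=O)(=O)[CH2:1]2)cc1>>COc1ccc([C:3](/[CH:7]=[CH:9]\C)=[CH2:1])cc1.O=[S:6]=O`. On the sulfur side, C9-S6 breaks, and C1-S6 breaks as well. Those are the two links that hold S6 in the ring, and S6 leaves with both of its oxygens as `O=S=O`. On the carbon side, C9-C7 rises to a double bond, C3-C1 rises to a double bond, and C7-C3 drops to a single bond. No pair of atoms that was apart in the reactant ends up bonded, so nothing new is made in the sense of a fresh connection. The chain C1, C3, C7, C9 is already there, and the double bonds change place along it.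

Now walk around the reactant, `COc1ccc([C:3]2=[CH:7][C@H:9](C)[S:6](=O)(=O)[CH2:1]2)cc1`. It is a five-membered ring of S6, C1, C3, C7 and C9, with S6 standing between C1 and C9. C1 is a methylene group. C3 carries the para-methoxyphenyl group and holds the one double bond of the ring, the one to C7. C7 bears a single hydrogen. C9 bears a hydrogen and the methyl group, and it is the stereocentre of the reactant.

Take S6 away and the two carbons that held it become the ends of the chain, which gives the diene `[CH2:1]=[C:3](/[CH:7]=[CH:9]\C)c1ccc(OC)cc1`. C1 is now a bare methylene end, and C9 is the end with the methyl group. The aryl group stays on C3. The stereocentre at C9 is gone, and the double bond at C9 is drawn cis, with C3 and the methyl group on the same side.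

What remains is the height of the saddle point between these structures.

No structure was relaxed in a solvent: each number there rests on single points at the gas-phase geometries and is set against the gas phase; energies are electronic, at B3LYP-D3(BJ)/def2-SVP, the barrier counted from the minimum at the reactant end of the path; 0.5 kcal/mol or less counts as about the same. The calculation gives a barrier of 23.8 kcal/mol in the gas phase. For acetonitrile, the conductor-like model raises the barrier by 1.0 kcal/mol; SMD raises it by 1.1 kcal/mol. For toluene, the conductor-like model raises the barrier by 0.7 kcal/mol; SMD raises it by 0.7 kcal/mol. Between the two solvents in the conductor-like model the barrier differs by 0.3 kcal/mol, which counts as about the same. Charges are IAO charges. The labelled atoms are S6, C1, C3, C7 and C9, the atoms of the sulfur ring as drawn, and at them C9-S6 breaks, C1-S6 breaks, C9-C7 rises to a double bond, C3-C1 rises to a double bond, and C7-C3 drops to a single bond. At the transition state the labelled atoms bear 0.63 e less charge, signs aside, than at the reactant end of the path. Take 100 steps computed alike whose labelled atoms bear over 0.10 e less charge, signs aside, at the transition state: acetonitrile in the conductor-like model lowers the barrier in 31 of them, leaves it about the same in 36 and raises it in 33; this step is among the 33 with the higher barrier; in SMD acetonitrile raises this step's barrier. With the geometries unchanged, a better level, ωB97M-V/def2-TZVP, gives this step a gas-phase barrier of 38.2 kcal/mol.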